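The ring of atoms in which the bonds change can be read off the reaction as drawn, `C[Si](C)(C)[C:5]([CH:4]=[CH2:3])=[CH2:1].N#C/[CH:9]=[CH:7]/Cl>>C[Si](C)(C)[C:5]1=[CH:4][CH2:3][C@H:7](Cl)[C@@H:9](C#N)[CH2:1]1`. It has six members: C1, C5, C4 and C3 come from the diene `[CH2:3]=[CH:4][C:5](=[CH2:1])[Si](C)(C)C`, and C7 and C9 come from `N#C/[CH:9]=[CH:7]/Cl`. The trimethylsilyl group stands on C5, the chlorine atom on C7 and the cyano group on C9. As drawn, from left to right, this step is a Diels-Alder reaction. C3-C7 forms and C1-C9 forms. C3-C4 drops to a single bond, C5-C1 drops to a single bond, C7-C9 drops to a single bond, and C4-C5 rises to a double bond. The transition state of this path is exo, with the cyano group as the reference group.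

What, then, does "the barrier" of this saddle point mean? How high does it stand above the separated molecules? How far does that figure move when the structures stay as they are and only the level of theory changes? And where does the step end in energy?

For the discussion that follows, energies are given in electronic energy at ωB97M-V/def2-TZVP//B3LYP-D3(BJ)/def2-SVP in the gas phase and a barrier is counted from the separated molecules, unless something else is named. On this basis, the step has a barrier of 17.4 kcal/mol in electronic energy above the separated molecules at ωB97M-V/def2-TZVP//B3LYP-D3(BJ)/def2-SVP in the gas phase.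

The next question concerns the level of theory alone. Keeping the structures of the saddle point and of the minima on both sides as B3LYP-D3(BJ)/def2-SVP gave them, the barrier in electronic energy above the separated molecules in the gas phase is 10.4 kcal/mol at B3LYP-D3(BJ)/def2-SVP, 22.0 kcal/mol at B3LYP/6-31G(d), 10.6 kcal/mol at B3LYP-D3(BJ)/6-31G(d), 16.8 kcal/mol at M06-2X/def2-TZVP and 17.4 kcal/mol at ωB97M-V/def2-TZVP. All of these numbers belong to one saddle point. Each comparison now takes the level of the geometry as its reference. The opening comparison is this one: set against B3LYP-D3(BJ)/def2-SVP, B3LYP/6-31G(d)//B3LYP-D3(BJ)/def2-SVP raises the barrier, counted from the separated molecules, by 11.6 kcal/mol; both barriers are in electronic energy in the gas phase. Beside it stands a second: set against B3LYP-D3(BJ)/def2-SVP, B3LYP-D3(BJ)/6-31G(d)//B3LYP-D3(BJ)/def2-SVP moves the barrier, counted from the separated molecules, by 0.2 kcal/mol: the two values count as about the same; both barriers are in electronic energy in the gas phase. A third brings in a different functional: set against B3LYP-D3(BJ)/def2-SVP, M06-2X/def2-TZVP//B3LYP-D3(BJ)/def2-SVP raises the barrier, counted from the separated molecules, by 6.4 kcal/mol; both barriers are in electronic energy in the gas phase.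

The path ends at the six-membered ring of `C[Si](C)(C)[C:5]1=[CH:4][CH2:3][C@H:7](Cl)[C@@H:9](C#N)[CH2:1]1`, where C3 is joined to C7, C1 is joined to C9, and the ring double bond lies between C4 and C5. The step shows a reaction energy of -39.1 kcal/mol in electronic energy between the minima at the two ends of the path at B3LYP-D3(BJ)/def2-SVP in the gas phase. The calculation finds a reaction energy of -44.0 kcal/mol in electronic energy between the minima at the two ends of the path at ωB97M-V/def2-TZVP//B3LYP-D3(BJ)/def2-SVP in the gas phase.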